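What is there to start from, at the reactant end, where the two partners still keep every bond they are drawn with? One partner is `C/[N+:6]([CH2-:9])=[CH:3]/C#N`. In it N6 carries a formal positive charge and a methyl group, C9 is a methylene end with a formal negative charge, and C3 bears the cyano group. The other partner is `C[Se][CH:2]=[CH2:8]`, an alkene in which C2 holds the methylselanyl group and C8 is the unsubstituted methylene end. The product is `C[Se][C@H:2]1[CH2:9][N:6](C)[C@@H:3](C#N)[CH2:8]1`, a five-membered ring made of one nitrogen and four carbons.

Which bonds have to change to get there? C3-C8 forms and C9-C2 forms, and these two new bonds close the ring. The alkene bond C8-C2 drops to a single bond, and so does the N6-C3 double bond. The transition state located for this pairing has the exo shape.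

A sceptic has several things to ask, and none of them can be read off the drawings. How long are the two new contacts at the points of the path that can be inspected? Where along the path does the transition state lie? How high is it? Does the path run through in one go, or does it pause?

Two conventions have to be fixed so that each number has a meaning. On the energies, the level is B3LYP-D3(BJ)/def2-SVP in the gas phase and the energies are given in electronic energy, unless something else is named; a barrier is counted from the complex of the two partners. On the bonding, by bond order is meant the Wiberg bond order in the IAO basis, by charge the IAO charge.

Now to the path itself, near the start of the stretch. The things to look at are the two carbon-carbon contacts and the energy. In the calculation, 4% into the stretch of the path in which the bonds change, the electronic energy at B3LYP-D3(BJ)/def2-SVP in the gas phase stands at 3.3 kcal/mol above the complex of the two partners; C3-C8 is 2.75 Å long (bond order 0.07), C9-C2 is 2.69 Å long (0.08).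

What has to be known next is the position of the top. According to the computed path, the transition state lies at 38% of the stretch of the path in which the bonds change. Is that position near the reactant side or the product side in terms of bonding? Here judged by how far the bond changes have come, the transition state is early.

How high is the top? The path's own level yields an 8.4 kcal/mol barrier in electronic energy above the complex of the two partners at B3LYP-D3(BJ)/def2-SVP in the gas phase. A single-point energy on the same geometry returns a 9.7 kcal/mol barrier in electronic energy above the complex of the two partners at ωB97M-V/def2-TZVP//B3LYP-D3(BJ)/def2-SVP in the gas phase.

How does each of the two new bonds progress? For the one, C3-C8 reaches half of its change at 55% of the stretch of the path in which the bonds change. For the other, C9-C2 reaches half of its change at 49% of that stretch.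

Is there any stop between the partners and the ring? On this, the path runs in one stage.

What remains is to look beyond the top, on the product side, again at the two contacts and the energy: 76% into the stretch of the path in which the bonds change, the electronic energy at B3LYP-D3(BJ)/def2-SVP in the gas phase stands at 11.3 kcal/mol below the complex of the two partners; C3-C8 is 2.04 Å long (bond order 0.71), C9-C2 is 1.83 Å long (0.83).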